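Let us start with what stands on the board. The reactant is `C[CH2:8][CH2:4][N:2](O)[N:6]=[O:7]`. N2 sits in the middle of it and carries three things: a hydroxyl group, the nitroso nitrogen N6 with its oxygen O7, and the methylene carbon C4 of a propyl chain. C4 is joined to a second methylene carbon, C8, and C8 bears the terminal methyl group. On the right-hand side we have two molecules, `O[N:2]=[CH2:4]` and `C[CH2:8][N:6]=[O:7]`. To get from one side to the other, C4-C8 breaks, N2-N6 breaks, and C8-N6 forms as a new bond. C4-N2 rises to a double bond. The ethyl piece, C8 with its methyl group, leaves C4 and ends on the nitroso nitrogen. N2, C4, C8 and N6 make a four-membered ring at the transition state, and O7 hangs outside it.

What would one say from the drawing alone? The forecaster reasoned that the bond between the two nitrogens is the weakest of the three and should stretch ahead of the others. It reasoned that this loosening is what would then allow the ethyl group to move. So it expected two stages through a single saddle, with the nitrogen-nitrogen stretch coming ahead of a joint exchange at carbon. The saddle should sit midway, in the forecaster's view. The forecaster argued that moving an alkyl group around four centres would be costly, with poor overlap and with no stabilised fragment to carry the broken carbon-carbon bond, and it guessed its barrier on those grounds.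

Now we walk the path. Two conventions before we go. For the energies, energies are given in electronic energy at B3LYP-D3(BJ)/def2-SVP in the gas phase, unless something else is named, and a barrier is counted from the minimum at the reactant end of the path. For the bonds, by bond order is meant the Wiberg bond order in the IAO basis, by charge the IAO charge.

We stop at a place on the reactant side of the climb and look at all three bonds of the ring that form or break: at 24% of the stretch of the path in which the bonds change the electronic energy at B3LYP-D3(BJ)/def2-SVP in the gas phase is 38.0 kcal/mol above the minimum at the reactant end of the path, with C8-N6 at 2.49 Å (bond order 0.03), C4-C8 at 1.64 Å (0.97), N2-N6 at 1.73 Å (0.76).

Where is the top? The transition state lies at 55% of the stretch of the path in which the bonds change. On the matter of its position, the blind forecast that the transition state would be central holds: judged by how far the bond changes have come, the transition state is central.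

How high is it? At the level of the geometry we find a barrier in electronic energy above the minimum at the reactant end of the path at B3LYP-D3(BJ)/def2-SVP in the gas phase that comes to 72.2 kcal/mol. A single point on that same geometry yields a barrier in electronic energy above the minimum at the reactant end of the path at ωB97M-V/def2-TZVP//B3LYP-D3(BJ)/def2-SVP in the gas phase that comes to 76.2 kcal/mol. The blind forecast of 52.0 kcal/mol for the barrier in electronic energy above the minimum at the reactant end of the path at B3LYP-D3(BJ)/def2-SVP in the gas phase was 20.2 kcal/mol too low.

Next we ask about the sequence, and we take the nitrogen-nitrogen bond and the new carbon-nitrogen bond each by its own midpoint. In the calculation N2-N6 reaches half of its change at 35% of the stretch of the path in which the bonds change, while C8-N6 reaches half of its change at 63% of that stretch. Turning to the order of these two: the blind forecast that N2-N6 would change before C8-N6 along the path holds: along the path C8-N6 lags behind N2-N6.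

And the shape of the path as a whole? The forecast that the path would run in two stages does not hold: the path runs in one stage.

What remains is the product end. There we look at how the ethyl carbon stands to N6, and at how the two fragments stand to one another across the old bonds: at 99% of the stretch of the path in which the bonds change the electronic energy at B3LYP-D3(BJ)/def2-SVP in the gas phase is 36.4 kcal/mol above the minimum at the reactant end of the path, with C8-N6 at 1.66 Å (bond order 0.88), C4-C8 at 2.79 Å (0.01), N2-N6 at 2.37 Å (0.05).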